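The bonds to make and the bonds to give up can be read off the drawing: `CC1(C)CC(=O)[N-:9][N+:3]1=[CH2:4].C/[CH:8]=[N:6]/C>>CC1(C)CC(=O)[N:9]2[N:3]1[CH2:4][C@H:8](C)[N:6]2C`. C4-C8 forms, joining the methylene end of the dipole to the imine carbon that carries a methyl group. N9-N6 forms, joining the negatively charged nitrogen to the imine nitrogen, which also carries a methyl group. C4-N3 drops to a single bond, and C8-N6 drops to a single bond. N3 and N9 carry no formal charge in the product. There, N3, C4, C8, N6 and N9 make up a new five-membered ring, which shares N3 and N9 with the five-membered ring already present. As drawn, from left to right, this step is a 1,3-dipolar cycloaddition of an azomethine imine to an imine. This way round is one of two ways in which these two partners could add; calculation alone does not settle which way such partners take in an experiment.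

The transition state in the calculation is endo, and its reacting atoms form a ring of five atoms. For planning, the questions are plain. How high is the barrier to that saddle point? From which starting point is it counted? How much does the figure move from one level of theory to the next? Unless something else is named, barriers are counted from the separated molecules and given in electronic energy, in the gas phase, at ωB97M-V/def2-TZVP//B3LYP-D3(BJ)/def2-SVP. The calculation puts the step at a barrier that comes to 23.3 kcal/mol above the separated molecules, in electronic energy at ωB97M-V/def2-TZVP//B3LYP-D3(BJ)/def2-SVP in the gas phase.

There is a second place to start the count. From that second starting point comes a barrier that comes to 31.9 kcal/mol above the complex of the two partners, in electronic energy at ωB97M-V/def2-TZVP//B3LYP-D3(BJ)/def2-SVP in the gas phase. So two starting points now stand side by side for one saddle point. How far apart do they lie? Counted from the complex of the two partners the barrier in electronic energy at B3LYP-D3(BJ)/def2-SVP in the gas phase is 11.4 kcal/mol higher than counted from the separated molecules. Keep basis-set superposition in mind: with a double-zeta basis, partners that sit close use each other's basis functions, so the complex and the saddle point both come out a few kcal/mol too low relative to the separated molecules.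

Next comes the level of theory. The geometries stay as they are, and only the energy evaluation changes. What does each level give for the same saddle point? On the geometries optimised at B3LYP-D3(BJ)/def2-SVP, the saddle point's and those of the minima on both sides, the barrier in electronic energy above the separated molecules in the gas phase comes to 17.0 kcal/mol at B3LYP-D3(BJ)/def2-SVP, 16.9 kcal/mol at B3LYP-D3(BJ)/6-31G(d), 25.2 kcal/mol at M06-2X/def2-TZVP and 23.3 kcal/mol at ωB97M-V/def2-TZVP. Taking the first of these as the reference, from B3LYP-D3(BJ)/def2-SVP to B3LYP-D3(BJ)/6-31G(d)//B3LYP-D3(BJ)/def2-SVP the barrier, counted from the separated molecules, moves by 0.1 kcal/mol: the two values count as about the same; both barriers are in electronic energy in the gas phase. With the same reference, from B3LYP-D3(BJ)/def2-SVP to M06-2X/def2-TZVP//B3LYP-D3(BJ)/def2-SVP the barrier, counted from the separated molecules, rises by 8.2 kcal/mol; both barriers are in electronic energy in the gas phase.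

Where does the step lead? The path ends with a -4.9 kcal/mol reaction energy between the minima at the two ends of the path, in electronic energy at ωB97M-V/def2-TZVP//B3LYP-D3(BJ)/def2-SVP in the gas phase. It also shows a -0.9 kcal/mol reaction energy between the minima at the two ends of the path, in electronic energy at B3LYP-D3(BJ)/def2-SVP in the gas phase.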